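`C[C:5]1=[CH:8][S:7][C@H:4]1C(=O)C(F)(F)F>>C/[C:5]([CH:8]=[S:7])=[CH:4]\C(=O)C(F)(F)F`

`CC(C)O[C@@H:4]1[C:5](C)=[CH:8][S:7]1>>CC(C)O/[CH:4]=[C:5](\C)[CH:8]=[S:7]`

The pair shown is made of two reactions of a single class: each time, from left to right as drawn, a four-electron ring opening of a 2H-thiete.

Same in the trifluoroacetyl member and the isopropoxy member: the labelled atoms C4, C5, C8 and S7, and a methyl group on C5. Left-hand side, each time: one molecule with a four-membered ring that holds one sulfur and three carbons. Reading the ring off the labels, C4 is bonded to S7 and to C5, C5 to C8, C8 to S7, and C8-C5 is the ring's double bond. Right-hand side, each time: one open chain, no ring. S7-C4 is gone. C5-C4 rises to a double bond, S7-C8 rises to a double bond, and C8-C5 drops to a single bond.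

The one group that is changed stands on C4. The trifluoroacetyl member carries a trifluoroacetyl group there, joined through its carbonyl carbon; the isopropoxy member carries an isopropoxy group, joined through its oxygen. On the left-hand side the group sits on ring atom C4, an end of the S7-C4 bond; on the right-hand side it sits on C4 again, an end of the C5-C4 double bond.

Only the kind of energy changes; level and medium stay B3LYP-D3(BJ)/def2-SVP and the gas phase; lower means more negative or less positive, and a lower member is named only where the two differ by more than 1.0 kcal/mol; one definition serves both members: right-hand side less left-hand side, taken between the reactant and the product, each at its lowest located minimum; structures are not part of the comparison: reactants and products are those of B3LYP-D3(BJ)/def2-SVP, and so are the harmonic frequencies; in the free energies the temperature is 298.15 K and each molecule is an ideal gas at 1 atm.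

In electronic energy the reaction energy of the trifluoroacetyl member is -10.0 kcal/mol and that of the isopropoxy member -15.8 kcal/mol: the isopropoxy member is lower in reaction energy by 5.8 kcal/mol.

For the reaction energy in free energy the calculation returns -11.0 kcal/mol for the trifluoroacetyl member and -16.5 kcal/mol for the isopropoxy member, so that the isopropoxy member lies 5.5 kcal/mol lower.

The isopropoxy member's reaction energy less the trifluoroacetyl member's equals the energy of an exchange on paper, in which the isopropoxy member's reaction runs forwards and the trifluoroacetyl member's backwards.

On going from electronic energy to free energy the reaction energy of the trifluoroacetyl member shifts by -1.0 kcal/mol, the one of the isopropoxy member by -0.7 kcal/mol: the difference goes from -5.8 kcal/mol to -5.5 kcal/mol, a change of 0.3 kcal/mol.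

In this class, where 87 pairs of 82 reactions are counted, this change of the kind of energy shifts a reaction energy by 0.7 kcal/mol and the difference within a pair by 0.3 kcal/mol, median sizes; in eight pairs out of ten the difference changes by at most 0.7 kcal/mol; for the 64 pairs that can be ranked in electronic energy, the ranking in free energy is the same in 63, reversed in none and too close to call in 1; this pair is one of the pairs counted for the class.

For one more pair from the class, no correction is applied: the difference in electronic energy is taken over in free energy, and eight times out of ten that misses by 0.7 kcal/mol or less; in 63 of the 64 ranked pairs the lower member stays the same; single reaction energies are shifted at least twice as much, 0.7 kcal/mol against 0.3 kcal/mol in the median; what is measured is the change of the kind of energy, not the error of the harmonic treatment.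

Carried over unchanged, this pair's difference would be off by 0.3 kcal/mol, within the 0.7 kcal/mol allowed; the ranking is the same both times: the isopropoxy member lies lower in electronic energy and in free energy.

How often such an estimate holds was counted on some computed cases of the class; for further cases it may hold less often.

The electronic reaction energies are better taken from ωB97M-V/def2-TZVP, which on the same geometries gives -2.9 kcal/mol for the trifluoroacetyl member and -9.6 kcal/mol for the isopropoxy member.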